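`C[C:2](C)=[CH:7][CH2:9][O:3][S@@:6](=O)c1ccc(C#N)cc1`

Bonds to make and break: C2-S6 has to form and C9-O3 has to break, in `C[C:2](C)=[CH:7][CH2:9][O:3][S@@:6](=O)c1ccc(C#N)cc1>>C[C:2](C)([CH:7]=[CH2:9])[S:6](=O)(c1ccc(C#N)cc1)=[O:3]`. As drawn, from left to right, this step is a [2,3] rearrangement of an allyl sulfinate to an allyl sulfone.

Start from the reactant, a single molecule with no partner. S6 carries three groups as drawn: a doubly bonded oxygen, the single-bonded O3, and an aryl group, a benzene ring with a cyano group para to sulfur. S6 also carries a drawn stereo mark. O3 links S6 to C9, a methylene carbon. C9 is bonded to C7, a carbon with one hydrogen, and C7 is joined by a double bond to C2. C2 has no hydrogen: its other two bonds go to methyl groups. C9 and C2 are the two ends of the allyl unit, with C7 between them.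

At the saddle point the reacting atoms C2, C7, C9, O3 and S6 form a ring of five atoms.

In the product, C2-S6 is the new bond and C9-O3 is lost. C2-C7 drops to a single bond and C7-C9 rises to a double bond, with C9 now the methylene end of a vinyl group. C2 now bears two methyl groups, that vinyl group and S6. O3-S6 gains double-bond character: S6 now bears two doubly bonded oxygens, the aryl group and C2, and has no stereo mark.

Measured from the reactant at its lowest located minimum, the two barriers share one level, B3LYP-D3(BJ)/def2-SVP in the gas phase, which also gave geometries and harmonic frequencies; in this class one molecule passes through the saddle point. The zero-point energy is the vibrational energy left at absolute zero; the saddle point's share less the starting point's is added to the electronic barrier. This step's barrier: 30.4 kcal/mol in electronic energy, 29.0 kcal/mol with zero-point energy; the correction is -1.4 kcal/mol. The corrections of 98 counted steps of the class have a median of -1.2 kcal/mol; four fifths lie from -1.5 kcal/mol to -0.9 kcal/mol; the step told here lies inside that range. The electronic barrier of a further step, lowered by 1.2 kcal/mol, estimates the barrier with zero-point energy; the margin, 0.3 kcal/mol, was enough for at least four in five counted steps. Here: 29.2 kcal/mol with the median correction, 29.0 kcal/mol by the calculation: 0.2 kcal/mol apart, inside the margin.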